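`CC[S:7]([CH2:9][CH3:1])=[N:4]S(=O)(=O)c1ccoc1`

Groups at the reacting atoms, as drawn: S7 carries two ethyl groups and a double bond to N4, and N4 carries a sulfonyl group. C9 and C1 belong to one of those ethyl groups: C9 is its methylene carbon, bonded to S7, and C1 is its methyl carbon, which holds H1. The sulfonyl sulfur is bonded to a furan ring, at a carbon that has no bond to the ring oxygen. The step as drawn: `CC[S:7]([CH2:9][CH3:1])=[N:4]S(=O)(=O)c1ccoc1>>[CH2:1]=[CH2:9].CC[S:7][NH:4]S(=O)(=O)c1ccoc1`. The step drawn here, read from left to right, is a syn elimination of a sulfilimine over five centres, the nitrogen taking the beta hydrogen, giving an alkene and a sulfenamide.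

The left side is one molecule, the sulfilimine `CC[S:7]([CH2:9][CH3:1])=[N:4]S(=O)(=O)c1ccoc1`. The right side is two molecules. One is ethene, `[CH2:1]=[CH2:9]`, built from C1 and C9, each with two hydrogens. The other is the sulfenamide `CC[S:7][NH:4]S(=O)(=O)c1ccoc1`, where S7 bears an ethyl group and a single bond to N4, and N4 bears the former H1 and the sulfonyl group. H1 passes from C1 to N4: H1-N4 forms and H1-C1 breaks. C9-S7 breaks as well, and C1-C9 rises to a double bond.

Both levels are run on one set of geometries, from B3LYP-D3(BJ)/def2-SVP; all energies are electronic energies in the gas phase; a reaction energy is the difference between the separate, relaxed molecules of the two sides. This step's reaction energy reads 6.1 kcal/mol at M06-2X/def2-TZVP and 7.1 kcal/mol at ωB97M-V/def2-TZVP: a shift of +1.0 kcal/mol. In this class, with 95 steps counted, the shift has a median of +1.0 kcal/mol, eight of ten from +0.6 kcal/mol to +1.4 kcal/mol; this step is among those counted and lies inside that span. For a further step in this class, the estimate of the reaction energy at ωB97M-V/def2-TZVP is the value at M06-2X/def2-TZVP plus 1.0 kcal/mol; 0.4 kcal/mol is the margin, that span's farthest reach from its median; it is the shift's spread that the margin measures: how near either level comes to the true value is another matter. Worked on this step, 6.1 kcal/mol plus 1.0 kcal/mol makes 7.1 kcal/mol: the value at ωB97M-V/def2-TZVP, to the tenth; taken over unchanged, the value at M06-2X/def2-TZVP would lie 1.0 kcal/mol from the one at ωB97M-V/def2-TZVP.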